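`Br[c:6]1o[cH:8][cH:7][cH:2]1.c1csc([CH:5]=[O:4])c1>>Br[C@:6]12O[C@H:8]([CH:7]=[CH:2]1)[O:4][C@H:5]2c1cccs1`

`CO[c:6]1o[cH:8][cH:7][cH:2]1.c1csc([CH:5]=[O:4])c1>>CO[C@@:6]12O[C@@H:8]([CH:7]=[CH:2]1)[O:4][C@@H:5]2c1cccs1`

Each of the two reactions drawn here, read from left to right, is a hetero-Diels-Alder reaction of a diene with a heterodienophile.

Both reactions share the same heterodienophile and the same diene skeleton. The heterodienophile is an aldehyde: its carbonyl carbon C5 is double-bonded to O4 and attached to a thiophene ring at the carbon next to sulfur. The diene is a furan ring, in which C6 and C8 are the two carbons bonded to the ring oxygen, while C2 and C7 complete the ring. Two bonds form in both members, C6-C5 and C8-O4, and no bond breaks. C5-O4 drops to a single bond, C6-C2 and C7-C8 each drop to a single bond, and C2-C7 rises to a double bond. The one group that is changed stands on C6: a bromine atom in the bromo member, and a methoxy group, attached through its oxygen, in the methoxy member. C6 is one of the two diene termini, so this group sits directly on an atom that gains a bond. Each product is bicyclic: a new six-membered ring of C6, C5, O4, C8, C7 and C2, bridged between C6 and C8 by the former furan oxygen. The thiophene ring stands on C5.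

A gap is called only where it is larger than 1.0 kcal/mol; the kind of energy and the medium stay the same throughout: electronic energy, in the gas phase; one set of geometries, from B3LYP-D3(BJ)/def2-SVP, serves both levels; either member's barrier starts from the separated molecules.

For the bromo member the barrier at M06-2X/def2-TZVP is 27.3 kcal/mol, for the methoxy member it is 28.1 kcal/mol; at 0.8 kcal/mol apart the two are too close to call.

At ωB97M-V/def2-TZVP, the bromo member has a barrier of 26.3 kcal/mol and the methoxy member one of 27.6 kcal/mol; the bromo member's is the lower by 1.3 kcal/mol.

Going from M06-2X/def2-TZVP to ωB97M-V/def2-TZVP, the barrier of the bromo member moves by -1.0 kcal/mol, that of the methoxy member by -0.5 kcal/mol; the methoxy member's barrier less the bromo member's makes a gap of +0.8 kcal/mol before the change and of +1.3 kcal/mol after, a move of 0.5 kcal/mol.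

Over 527 counted pairs, made of 530 reactions of this class, 0.5 kcal/mol is the median size of a barrier's move and 0.2 kcal/mol that of a gap's; eight of ten gaps move by 0.4 kcal/mol or less; 379 of the pairs have a gap that is called at M06-2X/def2-TZVP: at ωB97M-V/def2-TZVP the order is kept in 361 of these, turned round in none and too close to call in 18; this pair is one of those counted.

As for a further pair of this class, the gap at M06-2X/def2-TZVP carries over to ωB97M-V/def2-TZVP as it is, within 0.4 kcal/mol in eight cases of ten; against a gap's 0.2 kcal/mol, a barrier's own median move is 0.5 kcal/mol: twice as much or more; the 0.4 kcal/mol comes from the spread of the gaps' moves and holds nothing of the error of either level.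

Worked on this pair: a move of 0.5 kcal/mol, beyond the 0.4 kcal/mol that eight of ten keep; at M06-2X/def2-TZVP the two are too close to call; at ωB97M-V/def2-TZVP the bromo member has the lower barrier.

How often such an estimate holds was counted on some computed cases of the class; for further cases it may hold less often.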